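`C[NH:7][CH:3](C#N)[C:8]#N`

To make, N7-C8; to break, C3-C8; the step as drawn is `C[NH:7][CH:3](C#N)[C:8]#N>>C[NH+:7]([C:8]#N)[CH-:3]C#N`. In this step a carbon-nitrogen bond forms and a carbon-carbon bond breaks; the steps of its class, steps that start from one molecule, taken from two public data sets and computed anew, all share this pattern of bonds between the same elements. The sorting looks at the changing bonds and at which of them share an atom, at nothing beyond in the molecule; the members hold up to 10 non-hydrogen atoms.

Note to self on the reactant: one neutral, open-chain molecule. C3 is a saturated carbon carrying one hydrogen, the amine nitrogen N7 and two cyano groups. One of those cyano groups is attached through C8. The two groups on C3 are identical as drawn, and the labels pick out the one that takes part. N7 is a secondary amine nitrogen carrying a methyl group, one hydrogen and C3. C8 is triple-bonded to its own nitrogen, and its one other bond in the reactant runs to C3. N7 and C3 are directly bonded, so C8 changes partner between two neighbouring atoms. In the product, the new N7-C8 bond leaves N7 with a formal plus charge, and N7 now bears a cyano group alongside its methyl group, hydrogen and C3. With C3-C8 lost, C3 carries a formal minus charge and bears one hydrogen, N7 and the other cyano group. The two formal charges stand on bonded atoms, and the product carries no net charge.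

Electronic energies in the gas phase, barriers from the minimum at the reactant end of the path; both levels on geometries from B3LYP-D3(BJ)/def2-SVP. 70.7 kcal/mol at B3LYP-D3(BJ)/def2-SVP, 74.4 kcal/mol at ωB97M-V/def2-TZVP: this step's barrier moves by +3.7 kcal/mol between the two. Of its class 297 steps are computed alike: for them that move has a median of -1.9 kcal/mol, and eight of ten lie between -5.2 kcal/mol and +5.7 kcal/mol: this step lies inside that span. The class's median move, -1.9 kcal/mol, is smaller than the allowance, so it is the allowance that counts; what carries over to a next step computed alike is the barrier at B3LYP-D3(BJ)/def2-SVP plus the class's median, with an allowance of 7.6 kcal/mol, as an estimate of the barrier at ωB97M-V/def2-TZVP: of the steps counted, eight of ten or more bear that out. This step's own two misses: 3.7 kcal/mol with nothing added, 5.6 kcal/mol with the median added (68.8 kcal/mol against 74.4 kcal/mol); the second is within the allowance; for this one step adding the median widens the miss. This step is one of the 297 steps counted.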